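A: Take this step: `Brc1ccc([C:5]2=[CH:6][CH:9]=[CH:4][C@@H:8]2[SiH3:2])cc1>>Brc1ccc([C@:5]2([SiH3:2])[CH:8]=[CH:4][CH:9]=[CH:6]2)cc1`. On the left, C8 is the one saturated ring carbon. It carries the silyl group, with its silicon Si2, and one hydrogen. Its neighbour C5 carries the bromophenyl group and is doubly bonded to C6.

B: And the rest of the ring?

A: It is a cyclopentadiene with five ring atoms, all carbon: C5, C6, C9, C4 and C8. One double bond stands at C5-C6 and the other at C9-C4, with the single bond C6-C9 between them. C4 is singly bonded to C8, and C8 is singly bonded to C5.

B: What about the bromine?

A: It stands on the six-membered ring of the bromophenyl group, para to the carbon attached to C5. None of the bonds that change lies in that six-membered ring.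

B: What does the right-hand side show?

A: C5 now holds both the silyl group and the bromophenyl group, so C5 is the saturated ring carbon. C8 keeps its hydrogen and is now doubly bonded to C4. The second double bond stands at C6-C9.

B: So the silyl group passes from C8 to the adjacent C5, and the two double bonds of the ring change places. Does the ring itself open anywhere?

A: The ring stays intact, with the same five atoms on both sides. Si2-C5 forms and Si2-C8 breaks in the same step. That makes one bond formed, one bond broken and four ring bonds with a new order.

B: How high is the barrier for this step?

A: No structure was relaxed in a solvent: each number there rests on single points at the gas-phase geometries and is set against the gas phase; energies are electronic, at B3LYP-D3(BJ)/def2-SVP, the barrier counted from the minimum at the reactant end of the path; 0.5 kcal/mol or less counts as about the same.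

A: The step has a barrier of 17.2 kcal/mol in the gas phase.

B: For acetonitrile, the conductor-like model leaves the barrier unchanged to the tenth of a kcal/mol; SMD raises it by 0.2 kcal/mol: both count as about the same as in the gas phase.

A: For toluene, the conductor-like model leaves the barrier unchanged to the tenth of a kcal/mol; SMD raises it by 0.2 kcal/mol: both count as about the same as in the gas phase.

B: Acetonitrile and toluene leave the barrier about where the other does, 0.0 kcal/mol apart, both in the conductor-like model.

A: By charge is meant the IAO charge.

B: The labelled atoms are Si2 of the silyl group and the ring carbons C5, C6, C9, C4 and C8: Si2-C5 forms, Si2-C8 breaks, C8-C4 rises to a double bond, C6-C9 rises to a double bond, C5-C6 drops to a single bond and C9-C4 drops to a single bond.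

A: Signs aside, the labelled atoms bear about as much charge at the transition state as at the reactant end of the path. Take 100 steps computed alike whose labelled atoms bear about as much charge, signs aside, at the transition state: acetonitrile in the conductor-like model lowers the barrier in 48 of them, leaves it about the same in 35 and raises it in 17; this step is among the 35 with about the same barrier; in SMD acetonitrile leaves this step's barrier about the same.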